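As a synthetic chemist I look first at what hangs on the reacting carbons. The small partner `[H]/[C-:1]=[O+:3]\[H]` has one hydrogen on C1 and one on O3. The other partner is `C[CH2:9]C(C)(C)NC` in one reaction and `C[CH2:9]C(O)NC` in the other, and in both C9 is a methylene carbon carrying a methyl group. C1 goes into the C9-H9 bond: C1-H9 forms, C9-C1 forms, C9-H9 breaks, and C1-O3 drops to a single bond. The one change is the remaining group on C9, where one bond breaks and one forms. In the 2-(methylamino)propan-2-yl member, the carbon joined to C9 carries two methyl groups and a methylamino group. In the hydroxy(methylamino)methyl member, it carries a hydroxy group and a methylamino group.

The forecaster reasoned that the empty orbital on C1 would reach into the electron density of the C9-H9 bond. The forecaster expected the alkyl-rich group of the first member to feed density toward C9. The forecaster argued that the hydroxy and methylamino groups of the other member would pull density out of that bond. It reasoned that this pull should raise the barrier. The forecaster concluded that the 2-(methylamino)propan-2-yl member would have the lower barrier, and it expected a clear margin between the two.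

Barriers are counted from the complex of the two partners; unless something else is named they are given in electronic energy, in the gas phase, at ωB97M-V/def2-TZVP//B3LYP-D3(BJ)/def2-SVP. The blind forecast that the 2-(methylamino)propan-2-yl member would have the lower barrier does not hold: the barrier in electronic energy above the complex of the two partners at ωB97M-V/def2-TZVP//B3LYP-D3(BJ)/def2-SVP in the gas phase for the hydroxy(methylamino)methyl member, 25.6 kcal/mol, is lower than that for the 2-(methylamino)propan-2-yl member, 29.7 kcal/mol. On the size of the gap, the blind forecast of 2.0 kcal/mol for the gap by which the 2-(methylamino)propan-2-yl member would lie below the other, both barriers taken in electronic energy above the complex of the two partners at ωB97M-V/def2-TZVP//B3LYP-D3(BJ)/def2-SVP in the gas phase, came out 6.1 kcal/mol too large. The barrier in electronic energy above the complex of the two partners at ωB97M-V/def2-TZVP//B3LYP-D3(BJ)/def2-SVP in the gas phase of the hydroxy(methylamino)methyl member lies 4.1 kcal/mol below that of the 2-(methylamino)propan-2-yl member.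

Now to the two transition states. In each, three of the four named atoms form a ring, with one changing bond outside it. The charges are IAO charges and the bond orders are of Wiberg's kind, in the IAO basis, at B3LYP-D3(BJ)/def2-SVP. The changed group stands on C9, the atom to ask about next. The calculation has C9 with a charge of -0.18 e at the transition state of the 2-(methylamino)propan-2-yl member, and beside it stands C9 with a charge of -0.20 e at the transition state of the hydroxy(methylamino)methyl member. The forming and breaking bonds come next, along with the two atoms at the other side of the ring. The two members are about the same in the share of its change in bond order that C1-H9 has made, the share of its change in bond order that C9-C1 has made, the share of its change in bond order that C9-H9 has made, the charge on C1 and the charge on H9, all at the transition state. Along the path, the transition state is central in both members.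

Then there is the place where the step ends. For the finished alcohols, the reaction energy in electronic energy between the minima at the two ends of the path at ωB97M-V/def2-TZVP//B3LYP-D3(BJ)/def2-SVP in the gas phase for the hydroxy(methylamino)methyl member, -64.5 kcal/mol, is lower than that for the 2-(methylamino)propan-2-yl member, -62.7 kcal/mol.

One more pair of barriers remains to be read. Next comes a 24.3 kcal/mol barrier in electronic energy above the complex of the two partners at B3LYP-D3(BJ)/def2-SVP in the gas phase for the 2-(methylamino)propan-2-yl member. Beside it stands a 20.0 kcal/mol barrier in electronic energy above the complex of the two partners at B3LYP-D3(BJ)/def2-SVP in the gas phase for the hydroxy(methylamino)methyl member.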